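`O=[N+]([O-])[C@@H]1[C@@H](C2CC2)[C@H:4]2[C:8](=O)[O:3][C@@H:5]1[CH:1]=[CH:7]2`

Notes on this step, for later use.

C4-C8 and C5-O3 are the two bonds that have to break in `O=[N+]([O-])[C@@H]1[C@@H](C2CC2)[C@H:4]2[C:8](=O)[O:3][C@@H:5]1[CH:1]=[CH:7]2>>O=[C:8]=[O:3].O=[N+]([O-])[C@@H]1[C@@H](C2CC2)[CH:4]=[CH:7][CH:1]=[CH:5]1`, and no pair of unbonded atoms has to form a new bond. Reading the reactant: C4 and C5 are bridgeheads with three bridges between them. One bridge is the ester unit, C8 with its carbonyl oxygen, then O3. One is the C7-C1 double bond. The third is two carbons: the carbon next to C4 carries the cyclopropyl group, and the carbon next to C5 carries the nitro group. Losing the ester bridge leaves a six-membered carbon ring. In the drawn product, C4-C7 rises to a double bond, C1-C5 rises to a double bond and C7-C1 drops to a single bond. O3-C8 rises to a double bond in the carbon dioxide.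

The step drawn here, read from left to right, is a retro-Diels-Alder loss of carbon dioxide from the bicyclic adduct of a 2-pyrone and an alkene.

The saddle point and the minima on both sides were optimised at B3LYP-D3(BJ)/def2-SVP in the gas phase, and every other level here is a single point on those geometries. How high is the barrier at that level? What do the two single points give for this same saddle point, and how far does each number sit from the first one?

First the convention: barriers are counted from the reactant at its lowest located minimum; unless something else is named they are given in electronic energy, in the gas phase, at B3LYP-D3(BJ)/def2-SVP. For the climb itself, the calculation has a barrier above the reactant at its lowest located minimum, in electronic energy at B3LYP-D3(BJ)/def2-SVP in the gas phase that comes to 32.4 kcal/mol. The first single point brings a barrier above the reactant at its lowest located minimum, in electronic energy at B3LYP/6-31G(d)//B3LYP-D3(BJ)/def2-SVP in the gas phase that comes to 32.0 kcal/mol. The second single point brings a barrier above the reactant at its lowest located minimum, in electronic energy at ωB97X-D/6-311+G(d,p)//B3LYP-D3(BJ)/def2-SVP in the gas phase that comes to 36.8 kcal/mol.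

Now the two ends of the step, carbon dioxide and the ring on one side, the bridged reactant on the other. Here the computed step has a reaction energy of -3.4 kcal/mol between the separate, relaxed molecules of the two sides, in electronic energy at B3LYP-D3(BJ)/def2-SVP in the gas phase. The first single point comes out with a reaction energy of -8.3 kcal/mol between the separate, relaxed molecules of the two sides, in electronic energy at B3LYP/6-31G(d)//B3LYP-D3(BJ)/def2-SVP in the gas phase. The second one comes out with a reaction energy of -5.0 kcal/mol between the separate, relaxed molecules of the two sides, in electronic energy at ωB97X-D/6-311+G(d,p)//B3LYP-D3(BJ)/def2-SVP in the gas phase.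

How far does each single point sit from the barrier at the level of the geometry? Taking them in the same order, in the calculation from B3LYP-D3(BJ)/def2-SVP to B3LYP/6-31G(d)//B3LYP-D3(BJ)/def2-SVP the barrier, counted from the reactant at its lowest located minimum, moves by 0.4 kcal/mol, which counts as about the same; both barriers are in electronic energy in the gas phase. For the remaining level, from B3LYP-D3(BJ)/def2-SVP to ωB97X-D/6-311+G(d,p)//B3LYP-D3(BJ)/def2-SVP the barrier, counted from the reactant at its lowest located minimum, rises by 4.4 kcal/mol; both barriers are in electronic energy in the gas phase.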